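`N#CC[C:2](CC#N)=[S+:1][O-:6].c1coc([C:7]#[CH:4])n1`

What does exchanging the two methyl groups on C2 for two cyanomethyl groups do to the addition of this carbon-sulfur-oxygen unit across the alkyne `[CH:4]#[C:7]c1ncco1`?

The single change sits on C2: it carries two cyanomethyl groups in `N#CC[C:2](CC#N)=[S+:1][O-:6]` and two methyl groups in `C[C:2](C)=[S+:1][O-:6]`. The alkyne partner is the same in both reactions. C2 is itself a reacting atom, and the exchanged groups stand directly on an atom that gains a bond. Each cyano group is attached to a methylene carbon bound to C2.

Two bonds form. C2-C7 joins C2 to the alkyne carbon that bears the oxazole ring, and O6-C4 joins O6 to the terminal alkyne carbon. C2-S1 drops to a single bond, and C7-C4 goes from a triple bond to a double bond. The whole step is `N#CC[C:2](CC#N)=[S+:1][O-:6].c1coc([C:7]#[CH:4])n1>>N#CC[C:2]1(CC#N)[S:1][O:6][CH:4]=[C:7]1c1ncco1`.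

The open questions are these. How high is the barrier in each member? How far has each new bond come at the transition state, and how evenly do the two change? Where does each step end?

For the energies, the level is ωB97M-V/def2-TZVP//B3LYP-D3(BJ)/def2-SVP in the gas phase and the energies are given in electronic energy, unless something else is named; a barrier is counted from the separated molecules. From the methyl member to the cyanomethyl member the barrier in electronic energy above the separated molecules at ωB97M-V/def2-TZVP//B3LYP-D3(BJ)/def2-SVP in the gas phase goes down by 2.4 kcal/mol, from 19.7 kcal/mol to 17.3 kcal/mol.

Now the transition states, where the reacting atoms form a ring of five atoms in each member. Here bond orders are Wiberg bond orders in the IAO basis, at B3LYP-D3(BJ)/def2-SVP. The exchanged groups stand on C2, and the bond to ask about is C2-C7. How far has it come, and how far has O6-C4 come at the opposite side of the ring? The two members are about the same in the mean share of their change in bond order that the two forming bonds have made, the share of its change in bond order that C2-C7 has made and the share of its change in bond order that O6-C4 has made, all at the transition state. Setting the two new bonds against each other at one saddle point, O6-C4 and C2-C7 are about equally far along at the transition state of the cyanomethyl member.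

How evenly do the two new bonds change across the pair? The synchronicity at the transition state of the methyl member, 0.83, is smaller than that at the transition state of the cyanomethyl member, 0.92. And where on the path does the saddle point stand? In the calculation, the transition state is early in both members.

The step ends at the ring `N#CC[C:2]1(CC#N)[S:1][O:6][CH:4]=[C:7]1c1ncco1` in one member and at `C[C:2]1(C)[S:1][O:6][CH:4]=[C:7]1c1ncco1` in the other, each holding C2, S1, O6, C4 and C7. The reaction energy in electronic energy between the separate, relaxed molecules of the two sides at ωB97M-V/def2-TZVP//B3LYP-D3(BJ)/def2-SVP in the gas phase for the methyl member, -54.4 kcal/mol, is higher than that for the cyanomethyl member, -61.5 kcal/mol.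

A second pair of barriers closes the answer: the barrier in electronic energy above the separated molecules at B3LYP-D3(BJ)/def2-SVP in the gas phase for the cyanomethyl member, 5.9 kcal/mol, is lower than that for the methyl member, 8.8 kcal/mol.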